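`C1COC([C@@H:5]([CH2:9][CH:7]=[CH2:4])[CH:1]=[CH2:2])O1`

The bonds of this step change within a ring of six reacting atoms at the saddle point, C5, C1, C2, C4, C7 and C9, and the optimised saddle point has that ring in the boat shape. The reactant `C1COC([C@@H:5]([CH2:9][CH:7]=[CH2:4])[CH:1]=[CH2:2])O1` carries on the stereocentre C5 three carbon groups: a vinyl group made of C1 and C2, an allyl group made of C9, C7 and C4, and the dioxolane carbon. The two terminal methylene carbons, C2 and C4, are unbonded in the reactant. In the product `C1COC(/[CH:5]=[CH:1]/[CH2:2][CH2:4][CH:7]=[CH2:9])O1` they are joined.

Reading one structure against the other gives the full set of changes. C4-C2 forms and C9-C5 breaks. C5-C1 rises to a double bond while C1-C2 drops to a single bond. On the allyl side, C7-C9 rises to a double bond and C4-C7 drops to a single bond. The dioxolane ring has five atoms and keeps all its bonds; in the product it is attached to the alkene carbon C5.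

The saddle point and the minima on both sides were optimised at B3LYP-D3(BJ)/def2-SVP, and every other level enters as a single point on those structures. Two questions are open. How high is the barrier at the level of the geometries, and what does each of the other levels give for it? Is the reaction energy positive or negative at each of them?

A convention is needed before any energy: what follows is electronic energy at B3LYP-D3(BJ)/def2-SVP in the gas phase wherever nothing else is named, with each barrier counted from the reactant at its lowest located minimum. For the barriers, keeping the structures of the saddle point and of the minima on both sides as B3LYP-D3(BJ)/def2-SVP gave them, the barrier in electronic energy above the reactant at its lowest located minimum in the gas phase is 40.7 kcal/mol at B3LYP-D3(BJ)/def2-SVP, 41.7 kcal/mol at B3LYP/def2-SVP, 38.9 kcal/mol at B3LYP-D3(BJ)/def2-TZVP, 47.4 kcal/mol at ωB97M-V/def2-TZVP and 47.3 kcal/mol at ωB97X-D/def2-TZVP.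

The reaction energies form a separate series. The level of the geometries yields a reaction energy of 1.2 kcal/mol in electronic energy between the separate, relaxed molecules of the two sides at B3LYP-D3(BJ)/def2-SVP in the gas phase. With the dispersion term removed one obtains a reaction energy of -1.0 kcal/mol in electronic energy between the separate, relaxed molecules of the two sides at B3LYP/def2-SVP//B3LYP-D3(BJ)/def2-SVP in the gas phase. The next single point returns a reaction energy of -0.1 kcal/mol in electronic energy between the separate, relaxed molecules of the two sides at B3LYP-D3(BJ)/def2-TZVP//B3LYP-D3(BJ)/def2-SVP in the gas phase. The remaining two entries are a reaction energy of 0.9 kcal/mol in electronic energy between the separate, relaxed molecules of the two sides at ωB97M-V/def2-TZVP//B3LYP-D3(BJ)/def2-SVP in the gas phase and a reaction energy of 0.1 kcal/mol in electronic energy between the separate, relaxed molecules of the two sides at ωB97X-D/def2-TZVP//B3LYP-D3(BJ)/def2-SVP in the gas phase.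

The shifts against the level of the geometries come next, in the same order. As for dispersion, at B3LYP-D3(BJ)/def2-SVP, in electronic energy, the D3(BJ) dispersion term moves the barrier, counted from the reactant at its lowest located minimum, by 1.0 kcal/mol, which counts as about the same. In electronic energy in the gas phase, the change from B3LYP-D3(BJ)/def2-SVP to B3LYP-D3(BJ)/def2-TZVP//B3LYP-D3(BJ)/def2-SVP lowers the barrier, counted from the reactant at its lowest located minimum, by 1.8 kcal/mol. In electronic energy in the gas phase, the change from B3LYP-D3(BJ)/def2-SVP to ωB97M-V/def2-TZVP//B3LYP-D3(BJ)/def2-SVP raises the barrier, counted from the reactant at its lowest located minimum, by 6.7 kcal/mol. In electronic energy in the gas phase, the change from B3LYP-D3(BJ)/def2-SVP to ωB97X-D/def2-TZVP//B3LYP-D3(BJ)/def2-SVP raises the barrier, counted from the reactant at its lowest located minimum, by 6.6 kcal/mol.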